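I take the reaction as drawn: `CO[CH:1]=[CH2:2].C[NH:8][C:5](C)(C)[NH2:3]>>C[C:5](C)=[NH:3].CO[CH:1]([CH3:2])[NH:8]C`. The forecaster thought at once of a group transfer around a ring. I name the partners now. Partner A is `C[NH:8][C:5](C)(C)[NH2:3]`, which bears N3, C5, N8 and H3, and partner B is `[CH2:2]=[CH:1]OC`, which bears C1 and C2.

I read the structures before anything else. C5 holds both nitrogens and two methyl groups. N8 also carries a methyl group. N3 carries H3. C1 carries the methoxy group, and C2 is the terminal carbon. Now the bonds. H3-C2 forms and N8-C1 forms. N3-H3 breaks and C5-N8 breaks. C5-N3 rises to a double bond. C1-C2 drops to a single bond. The reacting atoms form a ring of six atoms. I commit to that list and move on.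

The forecaster reasoned that the methoxy group would make C2 the nucleophilic end of the alkene. It reasoned that C2 would pull the proton early. It expected N3-H3 to be clearly stretched at the transition state, and it expected H3-C2 to be past the midpoint of its formation. The forecaster assumed that the heavy-atom changes would lag. It concluded that the transition state would sit midway between reactant and product. The forecaster judged that breaking N3-H3 and C5-N8 in one event would cost a good deal of energy. It reasoned that the polarization of the alkene would trim that cost, and it reasoned that the cost would remain.

I leave the forecast there and go to the calculation, one item at a time. I begin with the hydrogen on its old nitrogen. The path opens with an N3-H3 distance of 1.02 Å at the reactant end of the path. The optimised structure has an N3-H3 distance of 1.13 Å at the transition state. The forecast of 1.30 Å for N3-H3 is 0.17 Å longer than the calculated value.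

Now the hydrogen on its new carbon. The path ends with an H3-C2 distance of 1.10 Å at the product end of the path. The optimised structure has an H3-C2 distance of 1.71 Å at the transition state. The forecast of 1.38 Å for H3-C2 is 0.33 Å shorter than the calculated value.

The other two bonds on my list come next. The computed saddle point carries an N8-C1 distance of 1.57 Å and a C5-N8 distance of 1.72 Å. For comparison, I note an N8-C1 distance of 1.45 Å at the product end of the path. I also note a C5-N8 distance of 1.49 Å at the reactant end of the path.

Distances alone leave me short, so I need a second scale. The charges are IAO charges and the bond orders are of Wiberg's kind, in the IAO basis, at B3LYP-D3(BJ)/def2-SVP. The two new bonds stand at an N8-C1 bond order of 0.83 at the transition state and an H3-C2 bond order of 0.28. The two old bonds stand at an N3-H3 bond order of 0.63 and a C5-N8 bond order of 0.67. The bonds of changing order stand at a C5-N3 bond order of 1.21 and a C1-C2 bond order of 1.16.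

I convert the forming pair into progress. N8-C1 has covered 81% of the way to its product bond order, and H3-C2 has covered 29% of the way to its product bond order. I do the same for the breaking pair. N3-H3 has covered 31% of the way to its product bond order, and C5-N8 has covered 29% of the way to its product bond order. Across the whole set, the four forming and breaking bonds have made 43% of their change in bond order on average. The same structure has a synchronicity of 0.70 at the transition state. On the look of the transition state, the blind forecast that the transition state would be central holds: this is a central transition state.

Now the sequence along the path. Along the path N8-C1 changes before N3-H3, and along the path H3-C2 lags behind N8-C1. Along the path N3-H3 and H3-C2 change together. The forecaster's guess that the proton would move early and the heavy-atom changes would lag does not hold: N8-C1 leads.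

I follow the charge next. Partner A has given up 0.40 e of charge at the transition state, and partner B has taken up 0.40 e of charge at the transition state. I check N8 at both points, with -0.42 e on N8 at the reactant end of the path and -0.16 e on N8 at the transition state. I check C2 the same way, with -0.38 e on C2 at the reactant end of the path and -0.65 e on C2 at the transition state.

The frontier orbitals get one look. The calculation places the HOMO of partner A at -5.9 eV at B3LYP-D3(BJ)/def2-SVP and the LUMO of partner B at 0.7 eV at B3LYP-D3(BJ)/def2-SVP. The gap from the HOMO of partner B to the LUMO of partner A at B3LYP-D3(BJ)/def2-SVP, 7.3 eV, is larger than the gap from the HOMO of partner A to the LUMO of partner B at B3LYP-D3(BJ)/def2-SVP, 6.6 eV.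

Energy is the item I kept for the end. The level is ωB97M-V/def2-TZVP//B3LYP-D3(BJ)/def2-SVP in the gas phase and the energies are given in electronic energy, unless something else is named; a barrier is counted from the separated molecules. The overall step comes with a reaction energy in electronic energy between the separate, relaxed molecules of the two sides at ωB97M-V/def2-TZVP//B3LYP-D3(BJ)/def2-SVP in the gas phase that comes to -8.6 kcal/mol. The climb itself comes out as a barrier of 44.9 kcal/mol in electronic energy above the separated molecules at ωB97M-V/def2-TZVP//B3LYP-D3(BJ)/def2-SVP in the gas phase. The blind forecast of 32.0 kcal/mol for the barrier in electronic energy above the separated molecules at ωB97M-V/def2-TZVP//B3LYP-D3(BJ)/def2-SVP in the gas phase lies 12.9 kcal/mol under the calculated value.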